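`CCC[C:1]#[N+:9][S-:6].C[C:8](C)=[N:3]CC#N`

One group separates the two reactions, and it is the group on N3. The partner `CC(C)=NCC#N` carries cyanomethyl at that nitrogen, `CC(C)=NC(F)(F)F` carries trifluoromethyl, and the other partner, `CCCC#[N+][S-]`, is the same molecule in both. The cyanomethyl reaction is drawn as `CCC[C:1]#[N+:9][S-:6].C[C:8](C)=[N:3]CC#N>>CCC[C:1]1=[N:9][S:6][C:8](C)(C)[N:3]1CC#N`, and the trifluoromethyl reaction as `CCC[C:1]#[N+:9][S-:6].C[C:8](C)=[N:3]C(F)(F)F>>CCC[C:1]1=[N:9][S:6][C:8](C)(C)[N:3]1C(F)(F)F`. C1-N3 forms at the carbon that bears the propyl chain, and S6-C8 forms between the sulfur and the carbon that holds two methyl groups. N3-C8 drops to a single bond, and C1-N9 drops from a triple to a double bond. Each product, `CCC[C:1]1=[N:9][S:6][C:8](C)(C)[N:3]1CC#N` and `CCC[C:1]1=[N:9][S:6][C:8](C)(C)[N:3]1C(F)(F)F`, holds a five-membered ring. The varied group sits directly on N3, an atom that gains a bond, and C8, the site of the other new bond, is the neighbour of N3.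

Three questions are open. What does the exchange of the group do to the barrier? How do the two new bonds at the transition state compare between the members? Where does each step end?

One convention covers the energies below: unless something else is named, barriers are counted from the separated molecules and given in electronic energy, in the gas phase, at ωB97M-V/def2-TZVP//B3LYP-D3(BJ)/def2-SVP. In the calculation, going from the trifluoromethyl member to the cyanomethyl member lowers the barrier in electronic energy above the separated molecules at ωB97M-V/def2-TZVP//B3LYP-D3(BJ)/def2-SVP in the gas phase by 1.2 kcal/mol, from 5.2 kcal/mol to 4.0 kcal/mol.

Each member now has its saddle point to inspect. The exchanged group stands on N3. The bond to ask about next is C1-N3, the new bond at that very atom. At the saddle points, C1-N3 at the transition state of the cyanomethyl member, 2.03 Å, is shorter than that bond at the transition state of the trifluoromethyl member, 2.10 Å. The neighbour of N3 is C8, and the question turns to the sulfur that bonds to it: what separates S6 and C8 in each member? For this other bond, S6-C8 at the transition state of the trifluoromethyl member, 2.55 Å, is shorter than that bond at the transition state of the cyanomethyl member, 2.73 Å.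

Distances are one measure of progress and bond orders another: bond orders are Wiberg bond orders in the IAO basis, at B3LYP-D3(BJ)/def2-SVP. In these terms, how far have the new bonds come, and how evenly? The two members are about the same in the mean share of their change in bond order that the two forming bonds have made and the synchronicity, all at the transition state. For the position on the path, the transition state is early in both members.

The steps end in the ring products, and the energies of these ends stand side by side: the reaction energy in electronic energy between the separate, relaxed molecules of the two sides at ωB97M-V/def2-TZVP//B3LYP-D3(BJ)/def2-SVP in the gas phase for the trifluoromethyl member, -41.5 kcal/mol, is higher than that for the cyanomethyl member, -44.5 kcal/mol.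

Does the barrier go along with the C1-N3 distance at the transition state here?

In this pair the lower barrier in electronic energy above the separated molecules at ωB97M-V/def2-TZVP//B3LYP-D3(BJ)/def2-SVP in the gas phase goes with the shorter C1-N3 distance at the transition state.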